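`F[C:6](=[CH2:1])[CH2:4][CH2:2][C:8](c1ccccc1)=[CH2:5]`

Study notes, starting with what the drawing gives. The fluorine sits on C6, which is bonded to the methylene carbons C1 and C4. The phenyl group sits on C8, which is bonded to the methylene carbons C2 and C5. So the two substituted carbons stand in the middle of the reacting atoms, with four methylene carbons around them. The reaction as drawn: `F[C:6](=[CH2:1])[CH2:4][CH2:2][C:8](c1ccccc1)=[CH2:5]>>F[C:6]([CH2:1][CH2:5][C:8](c1ccccc1)=[CH2:2])=[CH2:4]`.

The step drawn here, read from left to right, is a Cope rearrangement. The molecules on the two sides of this step are the same, though atoms have changed places: the step is degenerate.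

C1-C5 forms and C4-C2 breaks. C1-C6 drops to a single bond, and so does C8-C5. C6-C4 rises to a double bond, and so does C2-C8. The six reacting atoms form a ring at the transition state, and its shape is boat.

The forecaster reasoned that two sides of one constitution should lie level in energy. For the climb, the forecaster assumed the boat barrier of the parent hydrocarbon as its starting value. It reasoned that the phenyl group should lower that value by stabilising partial radical character at its carbon. It expected the fluorine to lower the value further.

Now the energies. For all that follows, unless the sentence names something else, read every energy as electronic energy at ωB97M-V/def2-TZVP on geometries from B3LYP-D3(BJ)/def2-SVP in the gas phase and every barrier as measured from the reactant at its lowest located minimum. The calculation places the saddle point at a barrier of 45.9 kcal/mol at ωB97M-V/def2-TZVP//B3LYP-D3(BJ)/def2-SVP in the gas phase, in electronic energy, above the reactant at its lowest located minimum. The blind forecast of 39.0 kcal/mol for the barrier in electronic energy above the reactant at its lowest located minimum at ωB97M-V/def2-TZVP//B3LYP-D3(BJ)/def2-SVP in the gas phase turned out 6.9 kcal/mol too low.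

The same saddle point has a second count, from the end of its own path: here the climb comes to a barrier of 44.3 kcal/mol at ωB97M-V/def2-TZVP//B3LYP-D3(BJ)/def2-SVP in the gas phase, in electronic energy, above the minimum at the reactant end of the path.

Next, the level of theory. With the saddle point and the minima on both sides kept as optimised at B3LYP-D3(BJ)/def2-SVP, the barrier in electronic energy above the reactant at its lowest located minimum in the gas phase comes to 39.1 kcal/mol at B3LYP-D3(BJ)/def2-SVP, 39.1 kcal/mol at B3LYP-D3(BJ)/def2-TZVP, 44.0 kcal/mol at M06-2X/def2-TZVP, 40.9 kcal/mol at PBE0-D3(BJ)/def2-TZVP and 45.9 kcal/mol at ωB97M-V/def2-TZVP. Each value can be set against the one from the level of the geometry. The pair that shares a functional comes first: from B3LYP-D3(BJ)/def2-SVP to B3LYP-D3(BJ)/def2-TZVP//B3LYP-D3(BJ)/def2-SVP the barrier, counted from the reactant at its lowest located minimum, moves by 0.0 kcal/mol: the two values count as about the same; both barriers are in electronic energy in the gas phase. Then the next functional: from B3LYP-D3(BJ)/def2-SVP to PBE0-D3(BJ)/def2-TZVP//B3LYP-D3(BJ)/def2-SVP the barrier, counted from the reactant at its lowest located minimum, rises by 1.8 kcal/mol; both barriers are in electronic energy in the gas phase. The last comparison is this one: from B3LYP-D3(BJ)/def2-SVP to M06-2X/def2-TZVP//B3LYP-D3(BJ)/def2-SVP the barrier, counted from the reactant at its lowest located minimum, rises by 4.9 kcal/mol; both barriers are in electronic energy in the gas phase.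

Now where the step leads. The blind forecast of 0.0 kcal/mol for the reaction energy in electronic energy between the reactant and the product, each at its lowest located minimum at ωB97M-V/def2-TZVP//B3LYP-D3(BJ)/def2-SVP in the gas phase turned out exactly right, which counts as a hit. The step has a reaction energy of 0.0 kcal/mol at ωB97M-V/def2-TZVP//B3LYP-D3(BJ)/def2-SVP in the gas phase, in electronic energy, between the reactant and the product, each at its lowest located minimum. The path has a reaction energy of 0.0 kcal/mol at ωB97M-V/def2-TZVP//B3LYP-D3(BJ)/def2-SVP in the gas phase, in electronic energy, between the minima at the two ends of the path. The geometry's own level gives a reaction energy of 0.0 kcal/mol at B3LYP-D3(BJ)/def2-SVP in the gas phase, in electronic energy, between the minima at the two ends of the path.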